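In the reaction `CC(C)(C)C[CH:7]=[O+:6][BH3-:5]>>CC(C)(C)C[CH2:7][O:6][BH2:5]`, the carbon C7 carries a hydrogen and a methylene group, and that methylene group bears a tert-butyl group. C7 is doubly bonded to O6, the oxygen of an aldehyde, and O6 is bound in turn to B5, the boron of a borane unit with three hydrogens, one of them H5. The reactant is this adduct of aldehyde and borane, drawn with a formal positive charge on O6 and a formal negative charge on B5. H5 passes from boron to carbon: the B5-H5 bond breaks, the H5-C7 bond forms, and C7-O6 drops to a single bond. The product is an alkoxyborane, in which C7 now bears two hydrogens, B5 bears two hydrogens, and neither O6 nor B5 carries a formal charge.

This reaction's class has a card (the numbers of one class's reactions, counted together), which rests on 44 reactions of our own computing; each is, as drawn, a hydride shift from boron to carbon in the Lewis adduct of a borane and a carbonyl compound; all of them start from the adduct of an aldehyde whose formyl group stands on a CH2 group, and borane or dimethylborane, and have their barrier counted from that adduct, not from the free reactants. Energies are electronic energies at ωB97M-V/def2-TZVP//B3LYP-D3(BJ)/def2-SVP in the gas phase; a barrier counts from the minimum at the reactant end of the path. Half of the card's barriers lie under 12.6 kcal/mol, half over it; the middle eight tenths reach from 9.7 kcal/mol to 14.0 kcal/mol. The card checks itself: one member is left out and estimated by the median of the rest, and so each in turn; the mean miss is 1.6 kcal/mol, and for 73% of the members the estimate comes within two kcal/mol. The other members' median gives this reaction 12.5 kcal/mol. The barrier that the calculation finds for this reaction is 14.4 kcal/mol. That lies over the upper end of the span of the card's middle eight tenths. Estimate and calculation lie 1.9 kcal/mol apart, the estimate too low; on the mean the card errs by 1.6 kcal/mol, so this miss is about as large. At the saddle point, in eight of ten of the card's reactions H5-C7 measures between 1.92 Å and 2.12 Å; the card's estimate is 2.03 Å, the calculated length 2.07 Å; in eight of ten of the card's reactions B5-H5 measures between 1.24 Å and 1.26 Å; the card's estimate is 1.25 Å, the calculated length 1.25 Å.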